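For the step `N#C[C@@H:7]1[C:5](=O)[CH:4]=[C:6]1C(F)F>>N#C/[CH:7]=[C:6](\C(F)F)[CH:4]=[C:5]=O`, which bonds change, where along the path does the transition state lie, and how high is the barrier?

Start with the groups on the reacting atoms as drawn. C7 bears the cyano group and one hydrogen, and it is bonded to C5 and to C6. C6 bears the difluoromethyl group and is double-bonded to C4, which carries one hydrogen. C5 is the carbonyl carbon, bonded to C4 and to C7. The cyano and difluoromethyl groups therefore stand on neighbouring carbons. The reactant `N#C[C@@H:7]1[C:5](=O)[CH:4]=[C:6]1C(F)F` holds a four-membered ring. Its members are C4, C5, C6 and C7.

The product `N#C/[CH:7]=[C:6](/[CH:4]=[C:5]=O)C(F)F` holds no ring. Its carbons run as an open chain from C7 through C6 and C4 to C5. C7 keeps the cyano group and its hydrogen, and C6 keeps the difluoromethyl group. C5 stands between C4 and the oxygen, with a double bond to each, as the central carbon of the ketene unit.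

Comparing the two sides gives the bond changes. One bond breaks, C5-C7. C5-C4 rises to a double bond. C6-C7 rises to a double bond. C4-C6 drops to a single bond. No bond forms between atoms that were unbonded.

The step drawn here, read from left to right, is an electrocyclic ring opening of a cyclobutenone to a vinylketene.

From these structures one would expect a single transition state, with the stretch of the breaking bond and the rotation of the ring carbons coupled. The forecaster concluded that the path should run in one continuous stage. The forecaster judged the opening strongly exothermic. The forecaster reasoned that a step of that kind should have an early transition state, with C5-C7 only modestly stretched and the torsions only partly developed. The forecaster thought that the cyano group on C7 should assist the breaking of that bond. The forecaster expected a barrier somewhat below the usual range for unsubstituted cyclobutenones.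

Now the path itself, from the reactant end onward. Unless something else is named, an energy here is an electronic energy at B3LYP-D3(BJ)/def2-SVP in the gas phase, and a barrier is counted from the minimum at the reactant end of the path. By bond order is meant the Wiberg bond order in the IAO basis, by charge the IAO charge. The bond to look at is C5-C7, between the carbonyl carbon and the carbon that bears the cyano group. At 50% of the stretch of the path in which the bonds change the electronic energy at B3LYP-D3(BJ)/def2-SVP in the gas phase is 17.1 kcal/mol above the minimum at the reactant end of the path, with C5-C7 at 2.06 Å (bond order 0.49).

Where along the path does the transition state lie? The transition state comes at 58% of the stretch of the path in which the bonds change. At what point of the path is the breaking bond half changed? C5-C7 is half changed at 53% of that stretch. The blind forecast that the transition state would be early does not hold: judged by how far the bond changes have come, the transition state is central.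

How many stages does the path pass through? The forecast that the path would run in one stage holds: along the path the bonds change in one stage.

How high is the saddle point above the reactant end? The calculation finds a barrier of 17.7 kcal/mol in electronic energy above the minimum at the reactant end of the path at B3LYP-D3(BJ)/def2-SVP in the gas phase. Beside it stands a barrier of 21.9 kcal/mol in electronic energy above the minimum at the reactant end of the path at ωB97M-V/def2-TZVP//B3LYP-D3(BJ)/def2-SVP in the gas phase. As for the height of the climb, the blind forecast of 27.0 kcal/mol for the barrier in electronic energy above the minimum at the reactant end of the path at B3LYP-D3(BJ)/def2-SVP in the gas phase came out 9.3 kcal/mol too high.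

Beyond the saddle point, the same stretched bond is the one to read again. At 76% of the stretch of the path in which the bonds change the electronic energy at B3LYP-D3(BJ)/def2-SVP in the gas phase is 14.0 kcal/mol above the minimum at the reactant end of the path, with C5-C7 at 2.29 Å (bond order 0.20). At 76% of that stretch the path is not yet at its end: the energy there lies 25.2 kcal/mol above the minimum at the product end of the path. The step as a whole has a -11.2 kcal/mol reaction energy in electronic energy between the minima at the two ends of the path at B3LYP-D3(BJ)/def2-SVP in the gas phase.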